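`C[N+:8](=[CH2:1])[N-:6]C(=O)C(F)(F)F.CO/[CH:5]=[CH:9]/C>>CO[C@H:5]1[N:6](C(=O)C(F)(F)F)[N:8](C)[CH2:1][C@@H:9]1C`

`C[N+:8](=[CH2:1])[N-:6]C(=O)C(F)(F)F.C/[CH:9]=[CH:5]/C>>C[N:8]1[CH2:1][C@H:9](C)[C@@H:5](C)[N:6]1C(=O)C(F)(F)F`

The two reactions drawn here belong to one class: read from left to right, each is a 1,3-dipolar cycloaddition of an azomethine imine to an alkene.

One group is swapped between the two drawings: the methoxy member has a methoxy group on C5 of the alkene, and the methyl member has a methyl group on that carbon. Both members start from the same dipole, drawn with a positive charge on N8 and a negative charge on N6. N8 carries a methyl group and is double-bonded to C1, a methylene end. N6 carries a trifluoroacetyl group. The partner is an open-chain alkene with its double bond between C5 and C9. C9 bears a methyl group in both members, and the two groups on the double bond are drawn trans.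

Two bonds form in each reaction: C1-C9 and N6-C5. No bond breaks. C1-N8 drops to a single bond, and so does C9-C5. The swapped group therefore stands directly on a reacting atom: C5 is the carbon that takes the new bond to N6.

Each product is a neutral, saturated five-membered ring with two nitrogens side by side. The ring runs from C1 through C9, C5, N6 and N8 back to C1. N8 and N6 keep their groups in the ring. The ring carbons C5 and C9 keep theirs as well, and both are drawn as stereocentres.

Two barriers that lie 1.0 kcal/mol or less apart count as too close to call; both members' barriers are counted from the separated molecules; the energies at both levels rest on the geometries optimised at B3LYP-D3(BJ)/def2-SVP; the numbers compared are electronic energies in the gas phase.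

The methoxy member comes to a barrier of 5.5 kcal/mol at M06-2X/def2-TZVP, the methyl member to one of 12.0 kcal/mol, a gap of 6.5 kcal/mol with the methoxy member as the lower.

For the methoxy member the barrier at ωB97M-V/def2-TZVP is 4.4 kcal/mol, for the methyl member it is 11.0 kcal/mol; between the two lies a gap of 6.6 kcal/mol, the methoxy member being the lower.

The barriers move by -1.1 kcal/mol for the methoxy member and by -1.0 kcal/mol for the methyl member between M06-2X/def2-TZVP and ωB97M-V/def2-TZVP; the gap between the two, counted as the methyl member's barrier less the methoxy member's, changes from +6.5 kcal/mol to +6.6 kcal/mol, by 0.1 kcal/mol.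

Taking the counted pairs of the class together, 242 pairs of 267 reactions, a single barrier moves by a median of 0.7 kcal/mol, the gap of a pair by a median of 0.2 kcal/mol, signs left aside; eight of ten gaps stay within 0.4 kcal/mol; where the gap is called at M06-2X/def2-TZVP, in 189 pairs, the order holds at ωB97M-V/def2-TZVP in 182, turns in none and is too close to call in 7; this pair is among those counted.

As for a further pair of this class, the gap at M06-2X/def2-TZVP stands for the gap at ωB97M-V/def2-TZVP, give or take 0.4 kcal/mol in eight cases of ten; a single barrier is another matter: its median move, 0.7 kcal/mol, is at least twice the gap's, 0.2 kcal/mol; none of these numbers says how accurate either level is.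

For this pair the gap's move is 0.1 kcal/mol: within the 0.4 kcal/mol that covers eight cases of ten; the methoxy member has the lower barrier at M06-2X/def2-TZVP and at ωB97M-V/def2-TZVP alike: the order holds.

How often such an estimate holds was counted on some computed cases of the class; for further cases it may hold less often.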